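Let us start where the forecaster starts, with nothing but the drawn reaction on the board: `CC(C)(C)/[CH:3]=[CH:9]/[O:4][CH2:1]/[CH:2]=[CH:8]\C>>CC(C)(C)[C@H:3]([C@@H:8](C)[CH:2]=[CH2:1])[CH:9]=[O:4]`. The forecaster thought at once of an allyl group that moves from oxygen to carbon through a closed ring of reacting atoms. What can be read off the drawing is plain enough. C3-C8 forms and O4-C1 breaks. C9-O4 rises to a double bond and C1-C2 rises to a double bond. C3-C9 drops to a single bond and C2-C8 drops to a single bond. The reacting atoms make a ring of six at the transition state, and the arrangement asked about is the boat.

How did the reasoning go from there? The forecaster reasoned that the new carbonyl group should pay for the rearrangement, so that the barrier would stay within reach without a catalyst. It reasoned that the boat would cost extra against a chair, since the staggered arrangement would be missing. The forecaster argued that the tert-butyl group on C3 and the methyl group on C8 would stand at the very carbons that join. That was expected to push the barrier up and to stretch the forming contact somewhat. The forecaster assumed that the breaking side would run in front of the forming side, so that the carbon-oxygen distance would be stretched only in part. The new carbon-carbon contact was expected to be still long. With one bond partly stretched and the other still long, the forecaster concluded that the saddle point would sit midway between the two ends.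

Now we let the calculation speak, geometry before energy. The ether bond begins with an O4-C1 distance of 1.42 Å at the reactant end of the path. At the saddle point we find an O4-C1 distance of 2.05 Å at the transition state. The forecast of 1.95 Å for O4-C1 is 0.10 Å shorter than the calculated value and counts as a hit. Then the carbon-carbon contact, for which the optimised structure has a C3-C8 distance of 2.52 Å. On this length, the forecast of 2.30 Å for C3-C8 is 0.22 Å shorter than the calculated value. For scale, the finished bond shows a C3-C8 distance of 1.57 Å at the product end of the path. The saddle point itself carries a single imaginary frequency of 359i cm-1, and of the stretching of the two forming and breaking bonds in the imaginary mode, O4-C1 makes up 62%.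

How far have the two bonds come? A word on terms: by bond order is meant the Wiberg bond order in the IAO basis, by charge the IAO charge, at B3LYP-D3(BJ)/def2-SVP. In these terms we have a bond order of 0.34 for O4-C1 at the transition state and a bond order of 0.26 for C3-C8. Counted as progress, O4-C1 has covered 64% of the way to its product bond order, while C3-C8 has covered 27% of the way to its product bond order. The four bonds that only change their order can be put beside these: we read a bond order of 1.44 for C9-O4, a bond order of 1.44 for C1-C2 and a bond order of 1.48 for C3-C9, and the remaining one has a bond order of 1.50 for C2-C8. Oxygen goes from -0.34 e on O4 at the reactant end of the path to -0.43 e on O4 at the transition state. For the pair of bonds as a whole, on average the two forming and breaking bonds stand at 46% of their change in bond order. As to where that places the saddle point, the blind forecast that the transition state would be central holds: the saddle point is central.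

That leaves the energies, and we fix our convention before we write any of them down: the level is ωB97X-D/def2-TZVP//B3LYP-D3(BJ)/def2-SVP in the gas phase and the energies are given in electronic energy, unless something else is named; a barrier is counted from the reactant at its lowest located minimum. Across the whole step we obtain a reaction energy in electronic energy between the separate, relaxed molecules of the two sides at ωB97X-D/def2-TZVP//B3LYP-D3(BJ)/def2-SVP in the gas phase that comes to -13.2 kcal/mol. A glance at the medium: going from the gas phase to a conductor-like polarizable continuum model of acetonitrile at B3LYP-D3(BJ)/def2-SVP, in electronic energy, lowers the barrier, counted from the reactant at its lowest located minimum, by 1.8 kcal/mol. And the climb itself comes out as a 37.9 kcal/mol barrier in electronic energy above the reactant at its lowest located minimum at ωB97X-D/def2-TZVP//B3LYP-D3(BJ)/def2-SVP in the gas phase. The blind forecast of 35.0 kcal/mol for the barrier in electronic energy above the reactant at its lowest located minimum at ωB97X-D/def2-TZVP//B3LYP-D3(BJ)/def2-SVP in the gas phase lies 2.9 kcal/mol under the calculated value.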